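Groups on and next to the reacting atoms, read off the drawing `C[S@@:6](=[O:9])[C:8](C)(C)[CH2:1]C1CC1>>C[S:6][OH:9].C[C:8](C)=[CH:1]C1CC1`: S6 carries a methyl group and O9, C8 carries two methyl groups, and C1 carries a cyclopropyl group. As drawn, from left to right, this step is a sulfoxide syn elimination. The one reactant, `C[S@@:6](=[O:9])[C:8](C)(C)[CH2:1]C1CC1`, is an open chain at the reacting atoms: S6 is bonded to C8, and C8 to C1. C8 is a quaternary carbon with no hydrogen of its own. C1 is a methylene carbon, and H1 is one of its two hydrogens. H1-C1 breaks and H1-O9 forms, which passes H1 from carbon to oxygen. C8-S6 breaks, and C1-C8 rises to a double bond. One molecule gives two. The sulfur fragment leaves as the sulfenic acid `C[S:6][OH:9]`, in which O9 now bears the former H1 and a single bond to S6. The other is the alkene `C[C:8](C)=[CH:1]C1CC1`, whose new double bond joins C8, now bearing only its two methyl groups, to C1, now bearing one hydrogen and the cyclopropyl group. Gas phase, electronic energies, barriers from the reactant at its lowest located minimum; the geometries come from B3LYP-D3(BJ)/def2-SVP. Between B3LYP/def2-SVP and B3LYP-D3(BJ)/def2-SVP this step's barrier moves by +0.7 kcal/mol: from 21.4 kcal/mol to 22.1 kcal/mol. In its class the 121 steps computed alike have a median move of +1.0 kcal/mol; eight of ten are found in the span from +0.1 kcal/mol to +2.1 kcal/mol: this step lies inside that span. Here the allowance outweighs the class's median move, +1.0 kcal/mol; on a next step computed alike the B3LYP/def2-SVP barrier and the class's median together estimate the barrier that B3LYP-D3(BJ)/def2-SVP would give, allowance 1.1 kcal/mol: of the steps counted, eight of ten or more bear that out. With nothing added this step's barriers at B3LYP/def2-SVP and at B3LYP-D3(BJ)/def2-SVP lie 0.7 kcal/mol apart; the sum with the median is 22.4 kcal/mol, 0.3 kcal/mol the distance left: within the allowance. This step is itself among the 121 steps counted. This step's barrier is better taken from ωB97M-V/def2-TZVP, which on the same geometries gives 35.0 kcal/mol.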